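Which bonds have to be made and broken in the step `[N-:4]=[N+:9]=[O:7].CC[C:1]1=[CH:8]CCCC1>>CC[C@:1]12CCCC[C@H:8]1[O:7][N:9]=[N:4]2`, and what sits at the reacting atoms? As drawn, from left to right, this step is a 1,3-dipolar cycloaddition of nitrous oxide to an alkene. The bonds to be made are O7-C8 and N4-C1. Nothing comes apart as drawn: O7-N9 drops to a single bond, and C8-C1 drops to a single bond. Two molecules stand on the left. Nitrous oxide is a chain of three atoms, N4, N9 and O7, with N9 in the middle, doubly bonded to both neighbours; N9 carries a formal positive charge and N4 a formal negative charge. The other molecule is a cyclohexene, a six-membered carbon ring with its double bond between C1 and C8. C1 carries an ethyl group and no hydrogen, while C8 carries one hydrogen. O7 bonds to C8, the carbon with the hydrogen, and the end nitrogen N4 bonds to C1, the carbon with the ethyl group. One molecule stands on the right, with no formal charges. Its new five-membered ring runs C1, C8, O7, N9, N4 and back to C1, has a double bond between N9 and N4, and is fused to the six-membered ring. C1 and C8 are drawn as stereocentres. Both levels are run on one set of geometries, from B3LYP-D3(BJ)/def2-SVP; all energies are electronic energies in the gas phase; a reaction energy is the difference between the separate, relaxed molecules of the two sides. The reaction energy of this step is -10.7 kcal/mol at M06-2X/def2-TZVP, -13.3 kcal/mol at ωB97M-V/def2-TZVP: a shift of -2.6 kcal/mol. Over 284 counted steps of this class, the median shift is -2.3 kcal/mol, with eight of ten between -2.9 kcal/mol and -1.8 kcal/mol; this step, one of those counted, lies inside that span. With a further step of this class in hand, take 2.3 kcal/mol off its reaction energy at M06-2X/def2-TZVP to estimate the one at ωB97M-V/def2-TZVP; 0.6 kcal/mol is the margin, that span's farthest reach from its median; that margin is on the change of level alone. This step by the rule: -10.7 kcal/mol less 2.3 kcal/mol comes to -13.0 kcal/mol, where ωB97M-V/def2-TZVP gives -13.3 kcal/mol; the two values lie 0.3 kcal/mol apart, inside the margin; if the 2.3 kcal/mol is left out, the gap comes to 2.6 kcal/mol.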